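The first thought on seeing `c1(CNC)cn[c:6](C)[cH:8][c:4]1Oc1ccc(cc1C)Cl.[CH3:7]>>c1c(C)c(O[C:4]2C(CNC)=CN=[C:6]([C@H:8]2[CH3:7])C)ccc1Cl` goes to the ring carbon that the methyl radical attacks. In kind, the step is an addition of a small carbon radical to a ring carbon of a six-membered aromatic ring. The ring has six members and one nitrogen. C6 carries a methyl group, C4 carries the aryloxy oxygen, and C8 lies between them with a hydrogen of its own. C8-C7 forms in this step, and in the product C8 bears both that hydrogen and the new methyl group, with the unpaired electron drawn on C4.

The forecaster reasoned that the new bond would turn C8 into a saturated ring carbon and would cost the ring its aromatic character. The forecaster pictured the unpaired electron spread mainly over C4, C6 and the ring carbon opposite C8. The forecaster thought of methyl as a nearly neutral, slightly nucleophilic radical. The ring nitrogen should help a little by lowering the ring's acceptor orbital. The oxygen on C4 might help to stabilise the spin on that carbon. Attack beta to the nitrogen would fall short of the full benefit, and the oxygen's electron donation should slightly oppose a nucleophilic radical. The flanking methyl and aryloxy groups should add only a small penalty. The forecaster reasoned that joining two molecules at the standard state would add an entropy penalty on top of the electronic barrier. The forecaster judged the step to be exothermic despite the cost to the ring. The transition state should then be early to moderately early, and the forming bond should remain long.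

Energies enter here: values are gas-phase free energy (Grimme's treatment of low modes, 1 atm and 298 K), counted from the isolated molecules. Energies and structures were obtained with a neural network potential, OrbMol v2. For the climb to the transition state, the calculation arrives at a barrier that comes to 19.1 kcal/mol. The blind forecast of 17.0 kcal/mol for the barrier proved 2.1 kcal/mol too low. The step as a whole has a reaction energy that comes to -2.4 kcal/mol between the isolated, relaxed molecules of both sides. The barrier comes from one initial conformer.

The ring bonds on either side of C8 are worth reading next. The computed structures give C8-C4 at 1.38 Å at the reactant end of the path and C6-C8 measuring 1.39 Å at the path's reactant end. Next come C8-C4 measuring 1.41 Å at the saddle point and C6-C8 measuring 1.42 Å at the transition state. Then come C8-C4 measuring 1.49 Å at the end of the path and C6-C8 measuring 1.51 Å at the path's end. The new bond reaches C8-C7 measuring 1.55 Å at the path's product end, against C8-C7 measuring 2.17 Å at the transition state. The forecast of 2.29 Å for C8-C7 turned out 0.12 Å too long. The potential was built to copy ωB97M-V in def2-TZVPD. The energy of the separated reactants was raised by four tenths of a kcal/mol, to match DFT on similar steps.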